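`C[C@H]1C[C@@H:8]2[CH:2]=[N:7][C@@:5]1(C)[N:4]=[N:9]2>>C[C@H]1C[CH:8]=[CH:2][N:7]=[C:5]1C.[N:9]#[N:4]`

`C[C@:5]12[C@@H](C(N)=O)C[C@H:8]([CH:2]=[N:7]1)[N:9]=[N:4]2>>C[C:5]1=[N:7][CH:2]=[CH:8]C[C@@H]1C(N)=O.[N:9]#[N:4]`

Each of the two reactions drawn here, read from left to right, is a retro-Diels-Alder loss of dinitrogen from the bridged adduct of an azine and an alkene or allene.

What stays the same in the methyl member and the carbamoyl member: the bicyclic cage and everything that happens to it. Each reactant has two bridgehead carbons, C5 and C8, joined by three two-atom bridges. One bridge runs from C8 through C2 and N7 to C5, with a double bond between C2 and N7. The second runs from C8 through N9 and N4 to C5, with a double bond between N9 and N4. The third is a pair of saturated ring carbons: a methylene on C8 and a ring carbon with one hydrogen on C5. C5 also carries a methyl group in both members. Two bonds break, C5-N4 and N9-C8, and no new bond forms. In the same step, C5-N7 rises to a double bond, C8-C2 rises to a double bond and C2-N7 drops to a single bond. N4-N9, drawn double in the reactant, is drawn triple in the product. The one varied group sits on the saturated ring carbon bonded to C5: a methyl group in the methyl member, a carbamoyl group in the carbamoyl member. That carbon is next to a reacting atom, and none of its own bonds breaks. Each reaction gives dinitrogen, made of N4 and N9, plus one ring. That ring has six atoms, one of them nitrogen, and still carries the varied group.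

Both members' barriers are counted from the reactant at its lowest located minimum; the barriers are given at B3LYP-D3(BJ)/def2-SVP, in the gas phase, all of them; which barrier is the lower is said only for gaps over 1.0 kcal/mol; the geometries come from B3LYP-D3(BJ)/def2-SVP for both kinds of energy, the harmonic frequencies from the same level; for the free energies every molecule counts as an ideal gas at 1 atm and 298.15 K.

The barriers in electronic energy are 7.1 kcal/mol for the methyl member and 8.3 kcal/mol for the carbamoyl member, a gap of 1.2 kcal/mol with the methyl member as the lower.

The methyl member's barrier stands at 5.0 kcal/mol and the carbamoyl member's at 6.0 kcal/mol in free energy; the gap, 1.0 kcal/mol, is too close to call.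

From electronic energy to free energy the methyl member's barrier moves by -2.1 kcal/mol and the carbamoyl member's by -2.3 kcal/mol: the gap (the carbamoyl member's barrier less the methyl member's) goes from +1.2 kcal/mol to +1.0 kcal/mol and so moves by 0.2 kcal/mol.

Across 416 counted pairs of 385 reactions in this class, the median size of a barrier's move is 2.2 kcal/mol, that of a gap's move 0.1 kcal/mol; 0.3 kcal/mol or less is the move of eight gaps in ten; where the gap is called in electronic energy, in 71 pairs, the order holds in free energy in 44, turns in none and is too close to call in 27; this pair is among those counted.

If a further pair of this class is in question, take the gap in electronic energy as the estimate of the gap in free energy, usually to within 0.3 kcal/mol; a single barrier is another matter: its median move, 2.2 kcal/mol, is at least twice the gap's, 0.1 kcal/mol; how true the harmonic treatment is lies outside these numbers.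

Worked on this pair: a move of 0.2 kcal/mol, within the allowance of 0.3 kcal/mol; the pair's order, called in electronic energy, comes too close to call in free energy.

How often such an estimate holds was counted on some computed cases of the class; for further cases it may hold less often.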